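The forecaster's first thought on seeing `C[C:8](O)([OH:3])[O:5][CH:6]=O` is a four-centre shift. It pictured the hydroxyl oxygen swinging onto the formyl carbon while two older links let go. Let us draw that on the board for ourselves before we follow its reasoning.

C8 carries a methyl group, two hydroxyl groups and O5. O5 carries the formyl carbon C6. On the product side we have `C[C:8](O)=[O:5]` and `O=[CH:6][OH:3]`. Reading one side against the other, C6-O3 forms, C6-O5 breaks and C8-O3 breaks. C8-O5 rises to a double bond. The hydrogen on O3 stays on O3 throughout. The atoms C8, O3, C6 and O5 close a ring of four at the transition state.

Now the reasoning. The forecaster thought that the small ring would be the main cost of the step. It reasoned that the two departing bonds would be paid back by new pi bonding at C8 and at C6, but it was mistaken about C6, which keeps the pi bond it already has and gains only a single bond to O3. It expected the relief at the heavily substituted C8 and a strong energetic drive to bring the hill down. The forecaster judged O3 a competent nucleophile toward C6, and it thought that the oxygen substituents on C8 would steady positive character there as O3 leaves. From all this it guessed a height that should sit beneath that of a bare four-centre shift in a hydrocarbon, while it expected the need to stretch two bonds to keep a real hill in place.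

On the geometry, the forecaster reasoned that C6-O5 would be stretched only in moderation, since it thought the incoming nucleophile would push on that bond. It expected C8-O3 to be helped along by the carbonyl group growing at C8. As for the place of the saddle point on the path, the forecaster held that the drive should leave it neither at one end nor at the other, and its guess was central.

Let us turn to the calculation, geometry to begin with. At the start it gives C6-O5 at 1.32 Å at the reactant end of the path and C8-O3 at 1.37 Å. At the saddle point it gives C6-O3 at 1.69 Å and C6-O5 at 1.56 Å and C8-O3 at 1.88 Å at the transition state. Setting the two breaking bonds side by side, C8-O3 at the transition state, 1.88 Å, is longer than C6-O5, 1.56 Å. The saddle point carries a single imaginary frequency of 511i cm-1, and in that motion C8-O3 makes up 54% of the stretching of the three forming and breaking bonds in the imaginary mode.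

How far has each bond come? A word on terms: by bond order is meant the Wiberg bond order in the IAO basis, by charge the IAO charge, at B3LYP-D3(BJ)/def2-SVP. With that settled, C8-O3 has made 63% of its change in bond order at the transition state, and C6-O5 has made 44% of its change in bond order. For the new bond, C6-O3 has made 48% of its change in bond order. Over the ring as a whole, the three forming and breaking bonds have made 52% of their change in bond order on average. The calculation also gives a synchronicity of 0.89 at the transition state, and the path has a single stage.

What of the positive character at C8? The calculation puts 0.57 e on C8 at the reactant end of the path and 0.60 e on C8 at the transition state. On the departing oxygen it puts -0.51 e on O3 at the reactant end of the path and -0.56 e on O3 at the transition state.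

Now we need the energies, and the convention comes with them: the level is M06-2X/def2-TZVP//B3LYP-D3(BJ)/def2-SVP in the gas phase and the energies are given in electronic energy, unless something else is named; a barrier is counted from the minimum at the reactant end of the path. The calculation gives a barrier of 48.1 kcal/mol in electronic energy above the minimum at the reactant end of the path at M06-2X/def2-TZVP//B3LYP-D3(BJ)/def2-SVP in the gas phase. For the balance of the whole step it gives a reaction energy of -7.1 kcal/mol in electronic energy between the minima at the two ends of the path at M06-2X/def2-TZVP//B3LYP-D3(BJ)/def2-SVP in the gas phase.

We go through the guesses one at a time. On the height of the hill, the blind forecast of 30.0 kcal/mol for the barrier in electronic energy above the minimum at the reactant end of the path at M06-2X/def2-TZVP//B3LYP-D3(BJ)/def2-SVP in the gas phase came out 18.1 kcal/mol too low. On the formyl side of the ring, the blind forecast of 1.90 Å for C6-O5 at the transition state came out 0.34 Å too long. On the other breaking bond, the forecast of 1.80 Å for C8-O3 came out 0.08 Å too short, which counts as a hit. On the place of the saddle point along the path, the blind forecast that the transition state would be central holds: this is a central transition state.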